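Look at the groups on and next to the reacting atoms, and take the step as drawn: `C[C:4](=O)[O:2]/[CH:1]=[CH:7]\[CH:9]=[N:3]\c1ccc(C(F)(F)F)cc1>>C[C:4](=O)[N:3](c1ccc(C(F)(F)F)cc1)/[CH:9]=[CH:7]\[CH:1]=[O:2]`. As drawn, from left to right, this step is a 1,5-shift of an acyl group from oxygen to nitrogen. What is the molecule on the left? You have an enol acetate and an imine in one chain. An acetyl group, its carbonyl carbon labelled C4, sits on O2, and O2 sits on C1, one end of the C1-C7 double bond. At the other end of the chain stands N3, the imine nitrogen, double-bonded to C9. What does N3 bear? An aryl ring, with a trifluoromethyl group para to the nitrogen. Count along the chain O2, C1, C7, C9, N3 and you reach five atoms, with the acetyl group on the first of them. On the C1-C7 double bond, O2 and C9 are drawn cis.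

And the molecule on the right? It is an acetamide whose nitrogen, N3, carries the acetyl group, the aryl ring and a vinyl chain that ends in an aldehyde. Which bonds must change? N3-C4 is the new bond on the product side, and O2-C4 is gone. What happens to the chain in between? C1-O2 rises to a double bond, and C1-C7 drops to a single bond. C9-C7 rises to a double bond, and N3-C9 drops to a single bond. You now read C1 as the aldehyde carbon and O2 as its carbonyl oxygen. On the C9-C7 double bond, N3 and C1 are drawn cis.

Energies, geometries and harmonic frequencies alike come from B3LYP-D3(BJ)/def2-SVP, gas phase; both reaction energies are taken between the reactant and the product, each at its lowest located minimum, the reactant side's energy being taken off the product side's; the class is one in which one molecule becomes another. In electronic energy the reaction energy is -0.9 kcal/mol, with zero-point energy -0.5 kcal/mol: this step's correction comes to +0.4 kcal/mol. Zero-point energy is what vibrations hold even at absolute zero; as many molecules leave as entered, and what changes is how stiff the vibrations are. Taking every class together, over 14,077 computed steps in which one molecule becomes another, none larger than 26 non-hydrogen atoms, around a median of 0.0 kcal/mol, four in five of the corrections lie from -0.9 kcal/mol to +1.8 kcal/mol; for a step whose class is not counted, that gives: the electronic reaction energy as it stands, margin 1.8 kcal/mol. In this class by itself 156 steps are counted: a median correction of +0.8 kcal/mol, with four in five from +0.3 kcal/mol to +1.3 kcal/mol; this step lies inside that range. The reaction energy with zero-point energy of a further step of this class is estimated by its electronic reaction energy plus 0.8 kcal/mol, the margin being 0.5 kcal/mol, that range's farthest reach from its median; what the margin covers is the correction's spread, not the error of a reaction energy. On this step the coarser rule adds nothing: -0.9 kcal/mol against -0.5 kcal/mol computed, 0.4 kcal/mol apart, inside the coarser rule's margin of 1.8 kcal/mol. By the class's rule the estimate is -0.9 kcal/mol plus 0.8 kcal/mol, or -0.1 kcal/mol: a gap of 0.4 kcal/mol to the computed -0.5 kcal/mol, inside that rule's margin of 0.5 kcal/mol; on this step neither rule is the closer.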